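`O=[N+]([O-])c1ccc([C:9]2=[CH:10][CH2:3][S:1](=O)(=O)[CH2:6][CH:7]=[CH:2]2)cc1`

Two bonds have to break on this board, C3-S1 and C6-S1, in the reaction we draw as `O=[N+]([O-])c1ccc([C:9]2=[CH:10][CH2:3][S:1](=O)(=O)[CH2:6][CH:7]=[CH:2]2)cc1>>O=[N+]([O-])c1ccc(/[C:9]([CH:10]=[CH2:3])=[CH:2]/[CH:7]=[CH2:6])cc1.O=[S:1]=O`. Nothing new has to be made between atoms that start out unbonded. The step drawn here, read from left to right, is a cheletropic loss of sulfur dioxide from a 2,7-dihydrothiepine 1,1-dioxide to a hexa-1,3,5-triene whose middle double bond is cis along the chain.

Let us take our time over the structures. The ring of the reactant has seven members. Walking round it from S1 we pass C3, C10, C9, C2, C7 and C6, and C6 is bonded to S1 again. C3 and C6 are the two methylene carbons, one on each side of the sulfur. The ring has its double bonds at C10-C9 and C2-C7, with the single bond C9-C2 between them. The nitrophenyl group stands on C9 on both sides of the arrow, and the two oxygens stay on S1 on both sides of the arrow as well. C9 bears no hydrogen, while C10, C2 and C7 bear one each.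

Now we read the right-hand side of the arrow. S1 stands apart there, and C3 and C6 are the two ends of an open chain of six carbons: C3, C10, C9, C2, C7, C6. Along that chain, C3-C10 rises to a double bond, C9-C2 rises to a double bond and C7-C6 rises to a double bond. C10-C9 drops to a single bond, and C2-C7 drops to a single bond. Double and single bonds alternate down the chain as drawn.

We need two conventions on the board. Unless something else is named, an energy here is an electronic energy at B3LYP-D3(BJ)/def2-SVP in the gas phase, and a barrier is counted from the minimum at the reactant end of the path. By bond order is meant the Wiberg bond order in the IAO basis. The path runs in one stage.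

Our eyes go to S1 and its two neighbours, C3 and C6. At 3% of the stretch of the path in which the bonds change the electronic energy at B3LYP-D3(BJ)/def2-SVP in the gas phase is 5.8 kcal/mol above the minimum at the reactant end of the path, with C3-S1 at 1.96 Å (bond order 0.64), C6-S1 at 1.86 Å (0.70).

Where does the transition state lie? The transition state comes at 50% of the stretch of the path in which the bonds change. How high does it stand? The calculation gives a 20.2 kcal/mol barrier in electronic energy above the minimum at the reactant end of the path at B3LYP-D3(BJ)/def2-SVP in the gas phase. Beside it stands a 37.3 kcal/mol barrier in electronic energy above the minimum at the reactant end of the path at ωB97M-V/def2-TZVP//B3LYP-D3(BJ)/def2-SVP in the gas phase. How far have the two breaking bonds come at that saddle point? The two breaking bonds have made 66% of their change in bond order at the transition state, on average: by that measure (under 40% early, over 60% late) it is late; where it lies on the way, in per cent of the stretch, is another measure.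

Our eyes return to C3-S1 and C6-S1. At 50% of the stretch of the path in which the bonds change the electronic energy at B3LYP-D3(BJ)/def2-SVP in the gas phase is 20.2 kcal/mol above the minimum at the reactant end of the path, with C3-S1 at 2.52 Å (bond order 0.19), C6-S1 at 2.26 Å (0.33). At 50% of that stretch the path is not yet at its end: the energy there lies 7.9 kcal/mol above the minimum at the product end of the path. The step carries a reaction energy of 12.3 kcal/mol in electronic energy between the minima at the two ends of the path at B3LYP-D3(BJ)/def2-SVP in the gas phase. This step's reaction energy is better taken from ωB97M-V/def2-TZVP, which on the same geometries gives +22.8 kcal/mol.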